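`C[c:6]1[cH:1][c:8](N)[nH][c:4]1C`

An amino group sits on C8 and a methyl group on C4, the two carbons on either side of the ring nitrogen, and a further methyl group sits on C6, the carbon bonded to C4: `C[c:6]1[cH:1][c:8](N)[nH][c:4]1C>>C[C:6]1=[CH:1][C@@:8]2(N)N[C@@:4]12C`.

A carbon-carbon bond forms, an aromatic carbon-carbon bond becomes a double bond, two aromatic carbon-carbon bonds become single bonds and two aromatic carbon-nitrogen bonds become single bonds: this step and the other members of its class, steps that start from one molecule, taken from two public data sets and computed anew, share this pattern of bonds.

Membership goes by the changing bonds and by which of them share an atom, not by what else the molecule bears; the largest member has 9 non-hydrogen atoms.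

The reactant is a pyrrole: a five-membered ring with one nitrogen, and that nitrogen carries a hydrogen. The reacting carbons C8 and C4 are both bonded to this nitrogen, and neither bears a hydrogen. C1 lies between C8 and C6 and carries the one hydrogen on a ring carbon. In the step, C8-C4 forms, a new bond between two ring carbons that are not bonded in the reactant. C8-C1 drops to a single bond, and C4-C6 drops to a single bond. C6-C1 rises to a double bond. The product as drawn has two rings that share one bond: a three-membered ring with the nitrogen in it, and a four-membered ring of carbons alone with one double bond. The shared bond is the new one, C8-C4. C8 now bears the amino group, the nitrogen, C1 and C4. C4 now bears its methyl group, the nitrogen, C6 and C8.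

Both barriers count from the minimum at the reactant end of the path, at B3LYP-D3(BJ)/def2-SVP, with geometries and harmonic frequencies of that level, as an ideal gas at 298.15 K and 1 atm; in this class one molecule passes through the saddle point.

Three terms lead from the electronic barrier to the free energy of activation: zero-point energy, thermal enthalpy, and minus the temperature times the entropy, each as a change.

In electronic energy the barrier is 93.5 kcal/mol, in free energy 91.9 kcal/mol: this step's correction comes to -1.6 kcal/mol.

Counted over 58 of the class's steps, the correction has a median of -1.8 kcal/mol; the middle four fifths reach from -2.8 kcal/mol to -0.9 kcal/mol; the step told here lies inside that range.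

For a further step of the class: its electronic barrier less 1.8 kcal/mol, margin 1.0 kcal/mol: enough in at least four of five counted steps.

Tried on this step: 93.5 kcal/mol with 1.8 kcal/mol taken off comes to 91.7 kcal/mol; the calculation gives 91.9 kcal/mol: 0.2 kcal/mol off, inside the margin.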